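`C1C[C:9]([CH:1]=[CH2:2])=[CH:6]C1.O=C[CH:7]=[CH2:3]`

I start with the ring in which the bonds change. Six atoms: C2, C1, C9, C6, C3, C7. Four of them come from the diene `C=CC1=CCCC1`, with labels `C1C[C:9]([CH:1]=[CH2:2])=[CH:6]C1`. Two come from the aldehyde `C=CC=O`, with labels `O=C[CH:7]=[CH2:3]`.

I go round the ring. C2-C7 forms. C6-C3 forms. C2-C1 drops to a single bond. C9-C6 drops to a single bond. C7-C3 drops to a single bond. C1-C9 rises to a double bond. The product is `O=C[C@@H]1CC=C2CCC[C@H]2C1`. The saddle point is the exo one, with the diene s-cis.

Now my questions. How high is the saddle point above the two molecules? And how far does that figure depend on the kind of energy I quote?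

I fix the convention: barriers are counted from the separated molecules; unless something else is named they are given in electronic energy, in the gas phase, at ωB97M-V/def2-TZVP//B3LYP-D3(BJ)/def2-SVP.

The bare figure comes out of the calculation as a barrier of 17.6 kcal/mol in electronic energy above the separated molecules at ωB97M-V/def2-TZVP//B3LYP-D3(BJ)/def2-SVP in the gas phase. That is my starting point.

Next kind. Zero-point energy is the vibrational energy that a molecule keeps even at absolute zero. For this saddle point, going from electronic energy to electronic energy with zero-point energy at B3LYP-D3(BJ)/def2-SVP in the gas phase raises the barrier, counted from the separated molecules, by 1.9 kcal/mol. With that term included I have a barrier of 19.4 kcal/mol in electronic energy with zero-point energy above the separated molecules at ωB97M-V/def2-TZVP//B3LYP-D3(BJ)/def2-SVP in the gas phase.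

Next, the thermal terms. The computed value is a barrier of 18.6 kcal/mol in enthalpy above the separated molecules at ωB97M-V/def2-TZVP//B3LYP-D3(BJ)/def2-SVP in the gas phase.

Now the step to free energy. Here going from electronic energy to free energy (harmonic, 1 atm) at B3LYP-D3(BJ)/def2-SVP in the gas phase raises the barrier, counted from the separated molecules, by 14.8 kcal/mol. I note the result as a barrier of 32.3 kcal/mol in free energy (harmonic, 1 atm) above the separated molecules at ωB97M-V/def2-TZVP//B3LYP-D3(BJ)/def2-SVP in the gas phase.

What happens if the low modes are treated differently? The saddle point then stands at a barrier of 32.8 kcal/mol in free energy (low modes after Grimme, 1 atm) above the separated molecules at ωB97M-V/def2-TZVP//B3LYP-D3(BJ)/def2-SVP in the gas phase.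

What does the standard state do? I change it and keep the harmonic treatment, and I find a barrier of 30.4 kcal/mol in free energy (harmonic, 1 M) above the separated molecules at ωB97M-V/def2-TZVP//B3LYP-D3(BJ)/def2-SVP in the gas phase. I change both, and the same saddle point has a barrier of 30.9 kcal/mol in free energy (low modes after Grimme, 1 M) above the separated molecules at ωB97M-V/def2-TZVP//B3LYP-D3(BJ)/def2-SVP in the gas phase.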